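`CC(=O)/[CH:5]=[N+:3](/C)[O-:6].c1cc([C:4]#[CH:1])ccn1`

Five atoms make up the ring in which the bonds change: C5, N3 and O6 of one molecule, C4 and C1 of the other, in the reaction `CC(=O)/[CH:5]=[N+:3](/C)[O-:6].c1cc([C:4]#[CH:1])ccn1>>CC(=O)[C@@H:5]1[N:3](C)[O:6][CH:1]=[C:4]1c1ccncc1`. The molecule that supplies C5, N3 and O6 is a nitrone. Its C5 carries one hydrogen and an acetyl group and is doubly bonded to N3. N3 carries a methyl group and a formal positive charge, and O6, joined to N3, carries a formal negative charge. The partner is a terminal alkyne. Its C1 carries one hydrogen, and its C4 carries a pyridine ring, attached through the ring carbon opposite the ring nitrogen. At the transition state the acetyl group is s-trans: its carbonyl oxygen lies on the side of its bond to C5 away from the double bond C5-N3. The carbon end of the dipole bonds to the substituted carbon of the alkyne as C5-C4 forms, and the oxygen end bonds to the carbon bearing hydrogen as O6-C1 forms. In the same step C5-N3 drops to a single bond and C4-C1 drops to a double bond. New in the product is this ring, whose atoms N3 and O6 have shed their formal charges and whose C5 is a stereocentre.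

This reaction's class has a card (the numbers of one class's reactions, counted together), which rests on 43 reactions of our own computing; each is, as drawn, a 1,3-dipolar cycloaddition of a nitrone to an alkyne; these reactions all pair a nitrone with a terminal alkyne; where a reaction has more than one path, the card counts the one that bonds the substituted carbon of the alkyne to the carbon end of the dipole. From member to member of the card the group on the nitrone's carbon and the group on the triple bond change; as drawn they differ in nothing else. The setting: electronic energy, ωB97M-V/def2-TZVP//B3LYP-D3(BJ)/def2-SVP, the gas phase; a barrier is measured from the separated molecules. The card's barriers have a median of 9.8 kcal/mol; eight of ten lie between 7.8 kcal/mol and 16.5 kcal/mol. The card checks itself: one member is left out and estimated by the median of the rest, and so each in turn; the mean miss is 2.6 kcal/mol, and for 53% of the members the estimate comes within two kcal/mol. Made without this reaction, the estimate is 9.6 kcal/mol. This reaction's calculated barrier is 11.9 kcal/mol. This barrier lies inside the span in which eight of ten of the card's barriers lie. The estimate is 2.3 kcal/mol too low; this miss is about as large as the card's mean error, 2.6 kcal/mol. At the saddle point, C5-C4 spans 2.22 Å to 2.32 Å over the card's middle eight tenths, is estimated at 2.25 Å and calculated at 2.34 Å; O6-C1 spans 1.95 Å to 2.09 Å over the card's middle eight tenths, is estimated at 2.02 Å and calculated at 1.92 Å.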